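The question is how high the barrier of the step `C[C:6](=[O:2])[CH:3]=[C:9]=[O:10].Brc1ccc([C:4]#[CH:1])cc1>>C[c:6]1[o:2][cH:1][c:4](-c2ccc(Br)cc2)[c:9](=[O:10])[cH:3]1` stands, how long its two forming bonds are at the transition state and where on the path that transition state lies.

The forecaster could see these structures and the bonds that change, and it could see no number of the calculation. The step drawn here, read from left to right, is a [4+2] cycloaddition of an alpha-oxoketene with an alkyne to a 4H-pyran-4-one. Partner A is `C[C:6](=[O:2])[CH:3]=[C:9]=[O:10]`, which bears O2, C3, C6, C9 and O10, and partner B is `[CH:1]#[C:4]c1ccc(Br)cc1`, which bears C1 and C4. Two bonds form: O2-C1 joins the carbonyl oxygen of partner A to the terminal alkyne carbon of partner B, and C9-C4 joins the central ketene carbon to the alkyne carbon that bears the aryl ring. The product carries a six-membered ring. In the product, C9 keeps O10 as a carbonyl group.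

The forecaster reasoned that O10 and the conjugated enone would pull electron density from C9 and make it strongly electrophilic. The forecaster thought that the aryl ring would polarize the triple bond and send C4 toward C9, but this polarity is probably mistaken, since an aryl ring normally makes the terminal carbon C1 the more nucleophilic end. The carbonyl oxygen O2 was thought to be weakly nucleophilic. The forecaster concluded that C9-C4 should be fairly advanced at the transition state and that O2-C1 should still be long. The forecaster argued that an alkyne should react less readily than an alkene, since its linear carbons would have to bend out of line. The forecaster thought that the triple bond should be less polarizable as well. The forecaster judged the barrier from these two costs. The forecaster concluded that the transition state should be central.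

Now the calculation. The level is ωB97M-V/def2-TZVP//B3LYP-D3(BJ)/def2-SVP in the gas phase and the energies are given in electronic energy, unless something else is named; a barrier is counted from the separated molecules. The path runs in one stage, and the saddle point has a single imaginary frequency of 448i cm-1. For the step as a whole, the calculation gives a reaction energy in electronic energy between the separate, relaxed molecules of the two sides at ωB97M-V/def2-TZVP//B3LYP-D3(BJ)/def2-SVP in the gas phase that comes to -55.6 kcal/mol. Between the partners, the gap from the HOMO of partner B to the LUMO of partner A at B3LYP-D3(BJ)/def2-SVP, 4.9 eV, is smaller than the gap from the HOMO of partner A to the LUMO of partner B at B3LYP-D3(BJ)/def2-SVP, 5.7 eV. The saddle point asks both partners to change shape, and the 15.0 kcal/mol of electronic energy to distort partner A, the 12.3 kcal/mol of electronic energy to distort partner B and the electronic interaction energy of -10.4 kcal/mol between them add up to the barrier of 16.9 kcal/mol in electronic energy above the separated molecules at B3LYP-D3(BJ)/def2-SVP in the gas phase. For the height of the barrier, the barrier in electronic energy above the separated molecules in the gas phase, always with the saddle point and the minima on both sides as optimised at B3LYP-D3(BJ)/def2-SVP, comes to 16.9 kcal/mol at B3LYP-D3(BJ)/def2-SVP, 20.9 kcal/mol at B3LYP-D3(BJ)/def2-TZVP, 26.5 kcal/mol at M06-2X/def2-TZVP, 22.5 kcal/mol at ωB97X-D/def2-SVP and 25.0 kcal/mol at ωB97M-V/def2-TZVP. The blind forecast of 23.0 kcal/mol for the barrier in electronic energy above the separated molecules at ωB97M-V/def2-TZVP//B3LYP-D3(BJ)/def2-SVP in the gas phase was 2.0 kcal/mol too low, which counts as a hit.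

Now the geometry of the saddle point. The optimised structure has an O2-C1 distance of 2.06 Å at the transition state. The forecast of 2.75 Å for O2-C1 was 0.69 Å too long. The other forming bond shows a C9-C4 distance of 2.21 Å. The forecast of 2.10 Å for C9-C4 was 0.11 Å too short, which counts as a hit. The product has an O2-C1 distance of 1.35 Å at the product end of the path and a C9-C4 distance of 1.49 Å.

How far have the bonds come? Charges are IAO charges and bond orders are Wiberg bond orders in the IAO basis, at B3LYP-D3(BJ)/def2-SVP. The forming bonds carry a bond order of 0.27 for O2-C1 at the transition state and a bond order of 0.26 for C9-C4. Inside the partners, the saddle point has a bond order of 2.43 for C1-C4 and a bond order of 1.24 for C6-C3. Charge passes between the molecules: partner B has given up 0.06 e of charge at the transition state, and partner A has taken up 0.06 e of charge at the transition state. For progress, O2-C1 has covered 24% of the way to its product bond order at the transition state, and C9-C4 has covered 25% of the way to its product bond order. The two forming bonds have made 24% of their change in bond order on average, with a synchronicity of 0.97 at the transition state. The blind forecast that the transition state would be central does not hold: this is an early transition state.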